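`Br/[CH:5]=[CH:7]/[CH:1]=[CH2:9].COC(=O)C[CH:6]=[O:3]`

The ring in which the bonds change has six atoms: C9, C1, C7 and C5 of the diene `Br/[CH:5]=[CH:7]/[CH:1]=[CH2:9]`, and C6 and O3 of the aldehyde `COC(=O)C[CH:6]=[O:3]`. C5 carries the bromine, C9 is the methylene end, and C6 carries the chain with the ester group. The two ends of the diene have to meet the two ends of the carbonyl, and they can pair up in two ways. In the meta pairing C9-C6 and C5-O3 form, as in `Br/[CH:5]=[CH:7]/[CH:1]=[CH2:9].COC(=O)C[CH:6]=[O:3]>>COC(=O)C[C@@H:6]1[CH2:9][CH:1]=[CH:7][C@@H:5](Br)[O:3]1`. In the ortho pairing C5-C6 and C9-O3 form, as in `Br/[CH:5]=[CH:7]/[CH:1]=[CH2:9].COC(=O)C[CH:6]=[O:3]>>COC(=O)C[C@H:6]1[C@@H:5](Br)[CH:7]=[CH:1][CH2:9][O:3]1`. Either way C1-C7 rises to a double bond, while C9-C1 drops to a single bond, C7-C5 drops to a single bond and C6-O3 drops to a single bond. Each pairing comes in an exo and an endo form: four paths from the same two molecules.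

Throughout, charges are IAO charges and bond orders are Wiberg bond orders in the IAO basis, at B3LYP-D3(BJ)/def2-SVP. How far has each new bond come at each transition state? How high is each barrier? Can one path be named ahead of the rest?

Start with exo meta. C9-C6 has made 51% of its change in bond order at the transition state of the exo meta path, and C5-O3 has made 29% of its change in bond order. How high does that transition state stand? Unless the sentence names something else, read every energy as electronic energy at ωB97M-V/def2-TZVP on geometries from B3LYP-D3(BJ)/def2-SVP in the gas phase and every barrier as measured from the separated molecules. This route shows a 22.4 kcal/mol barrier in electronic energy above the separated molecules at ωB97M-V/def2-TZVP//B3LYP-D3(BJ)/def2-SVP in the gas phase on the exo meta path. Closing the ring to `COC(=O)C[C@@H]1CC=C[C@@H](Br)O1` comes with a reaction energy of -35.3 kcal/mol in electronic energy between the separate, relaxed molecules of the two sides at ωB97M-V/def2-TZVP//B3LYP-D3(BJ)/def2-SVP in the gas phase on the exo meta path.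

Endo ortho brings the other pairing into play. C5-C6 has made 47% of its change in bond order at the transition state of the endo ortho path, and C9-O3 has made 41% of its change in bond order. This route comes to a 23.8 kcal/mol barrier in electronic energy above the separated molecules at ωB97M-V/def2-TZVP//B3LYP-D3(BJ)/def2-SVP in the gas phase on the endo ortho path. Its ring, `COC(=O)C[C@@H]1OCC=C[C@@H]1Br`, comes with a reaction energy of -31.6 kcal/mol in electronic energy between the separate, relaxed molecules of the two sides at ωB97M-V/def2-TZVP//B3LYP-D3(BJ)/def2-SVP in the gas phase on the endo ortho path.

Endo meta forms the same two bonds as exo meta, and its product `COC(=O)C[C@@H:6]1[CH2:9][CH:1]=[CH:7][C@H:5](Br)[O:3]1` differs at C5 in its drawn configuration. C9-C6 has made 54% of its change in bond order at the transition state of the endo meta path, and C5-O3 has made 26% of its change in bond order. This route has a 23.6 kcal/mol barrier in electronic energy above the separated molecules at ωB97M-V/def2-TZVP//B3LYP-D3(BJ)/def2-SVP in the gas phase on the endo meta path. Its ring closure comes with a reaction energy of -32.3 kcal/mol in electronic energy between the separate, relaxed molecules of the two sides at ωB97M-V/def2-TZVP//B3LYP-D3(BJ)/def2-SVP in the gas phase on the endo meta path.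

Exo ortho forms C5-C6 and C9-O3 again, and its product `COC(=O)C[C@H:6]1[O:3][CH2:9][CH:1]=[CH:7][C@@H:5]1Br` differs from the endo ortho ring at C6. C5-C6 has made 45% of its change in bond order at the transition state of the exo ortho path, and C9-O3 has made 38% of its change in bond order. This route shows a 22.7 kcal/mol barrier in electronic energy above the separated molecules at ωB97M-V/def2-TZVP//B3LYP-D3(BJ)/def2-SVP in the gas phase on the exo ortho path. Its ring closure comes with a reaction energy of -30.8 kcal/mol in electronic energy between the separate, relaxed molecules of the two sides at ωB97M-V/def2-TZVP//B3LYP-D3(BJ)/def2-SVP in the gas phase on the exo ortho path.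

Now put the routes side by side, starting with the two exo paths. The barrier in electronic energy above the separated molecules at ωB97M-V/def2-TZVP//B3LYP-D3(BJ)/def2-SVP in the gas phase of the exo ortho path and that of the exo meta path lie 0.3 kcal/mol apart, which counts as about the same. The exo meta path and the exo ortho path lie too close to name a winner. Turning from exo meta to its endo partner, from the exo meta path to the endo meta path the barrier in electronic energy above the separated molecules at ωB97M-V/def2-TZVP//B3LYP-D3(BJ)/def2-SVP in the gas phase goes up by 1.2 kcal/mol, from 22.4 kcal/mol to 23.6 kcal/mol. Endo ortho comes next: from the exo meta path to the endo ortho path the barrier in electronic energy above the separated molecules at ωB97M-V/def2-TZVP//B3LYP-D3(BJ)/def2-SVP in the gas phase goes up by 1.4 kcal/mol, from 22.4 kcal/mol to 23.8 kcal/mol. Between the two endo paths, the barrier in electronic energy above the separated molecules at ωB97M-V/def2-TZVP//B3LYP-D3(BJ)/def2-SVP in the gas phase on the endo meta path, 23.6 kcal/mol, and that on the endo ortho path, 23.8 kcal/mol, are about the same. Exo ortho and endo meta stand side by side as well: the barrier in electronic energy above the separated molecules at ωB97M-V/def2-TZVP//B3LYP-D3(BJ)/def2-SVP in the gas phase on the exo ortho path, 22.7 kcal/mol, and that on the endo meta path, 23.6 kcal/mol, are about the same. The four barriers span a range of 1.4 kcal/mol between the lowest and the highest value of the barrier in electronic energy above the separated molecules at ωB97M-V/def2-TZVP//B3LYP-D3(BJ)/def2-SVP in the gas phase in the series.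

Where do the four transition states differ? Look at O3, the oxygen of the aldehyde. In rising order of the charge on O3 at the transition state: the endo meta path, -0.48 e, and the exo meta path, -0.47 e, about the same; the exo ortho path, -0.44 e, and the endo ortho path, -0.43 e, about the same. Then look at the aldehyde carbon. The meta paths show a charge of 0.16 e on C6 at the transition state of the exo meta path and a charge of 0.18 e on C6 at the transition state of the endo meta path. The ortho paths show a charge of 0.16 e on C6 at the transition state of the exo ortho path and a charge of 0.18 e on C6 at the transition state of the endo ortho path.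

Which new bond has come further on the meta paths? At the transition state of the exo meta path, C5-O3 is less advanced than C9-C6, and at the transition state of the endo meta path, C5-O3 is less advanced than C9-C6. Where does each transition state stand along its path? On the meta side, the transition state of the exo meta path is early, and the transition state of the endo meta path is early. On the ortho side, the transition state of the exo ortho path is central, and the transition state of the endo ortho path is central.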